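Good morning, everyone. Take the reaction as drawn for one member, `Br[C:1]#[N+:2][O-:8].C[C:4](C)=[CH:3]c1ccccc1Cl>>C[C:4]1(C)[C:1](Br)=[N:2][O:8][C@@H:3]1c1ccccc1Cl`, and read the groups on the reacting atoms. On one side stands `[O-:8][N+:2]#[C:1]Br`: C1 carries bromine, N2 sits in the middle and O8 is the end oxygen. On the other side stands `C[C:4](C)=[CH:3]c1ccccc1Cl`: C4 carries two methyl groups, and C3 carries one hydrogen and the group that varies. What must happen? Two bonds form, C1-C4 and O8-C3, while C1-N2, drawn triple, drops to a double bond, and C4-C3, drawn double, drops to a single bond. At the transition state the reacting atoms form a ring of five atoms.

What differs from member to member? Only the group on C3, and you can sort the ten groups as drawn. Six are phenyl rings with one halogen. The 2-chlorophenyl and 2-fluorophenyl members have it at the ortho position, the 3-chlorophenyl and 3-fluorophenyl members at the meta position, and the 4-bromophenyl and 4-chlorophenyl members at the para position. Two rings hold a nitrogen atom: it is meta to the bond to C3 in the 3-pyridyl member and para in the 4-pyridyl member. The pentafluorophenyl ring in `C[C:4](C)=[CH:3]c1c(F)c(F)c(F)c(F)c1F` has fluorine on all five free carbons, two of them ortho. The dimethylcarbamoyl member, `C[C:4](C)=[CH:3]C(=O)N(C)C`, has no ring: C3 is bonded to a carbonyl carbon, and that carbon carries a nitrogen with two methyl groups.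

What would you guess from these drawings alone? The forecaster reasoned that bromine would leave the dipole short of electrons. It reasoned that the alkene would then donate into the dipole and that positive character would build up at C3. The forecaster expected that anything draining electron density from C3 would raise the barrier, and that pressure on the forming carbon-oxygen bond would do the same. The forecaster judged that the para halogens would give the lowest barriers, with chlorine ahead of bromine. Meta halogens should come next, with fluorine ahead of chlorine. Ortho halogens should cost more through pressure on the forming bond and a twisted ring, with fluorine ahead of chlorine again. The forecaster expected that both pyridyl rings would cost more still, with the 3-pyridyl member below the 4-pyridyl member. The dimethylcarbamoyl member should land between the two pyridyl members. The forecaster judged that the pentafluorophenyl member would have the highest barrier of all.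

So what does the calculation say? Here the level is ωB97M-V/def2-TZVP//B3LYP-D3(BJ)/def2-SVP in the gas phase, energies are told in electronic energy and a barrier is measured from the separated molecules, save where something else is named. The blind forecast that the barriers would rise in the order the 4-chlorophenyl member, the 4-bromophenyl member, the 3-fluorophenyl member, the 3-chlorophenyl member, the 2-fluorophenyl member, the 2-chlorophenyl member, the 3-pyridyl member, the dimethylcarbamoyl member, the 4-pyridyl member and the pentafluorophenyl member does not hold: in rising order of the barrier in electronic energy above the separated molecules at ωB97M-V/def2-TZVP//B3LYP-D3(BJ)/def2-SVP in the gas phase: the dimethylcarbamoyl member, 11.5 kcal/mol; the pentafluorophenyl member, 12.6 kcal/mol, and the 3-chlorophenyl member, 12.7 kcal/mol, and the 4-bromophenyl member, 12.7 kcal/mol, and the 4-chlorophenyl member, 12.7 kcal/mol, and the 2-chlorophenyl member, 12.8 kcal/mol, and the 3-fluorophenyl member, 12.8 kcal/mol, and the 3-pyridyl member, 12.8 kcal/mol, and the 4-pyridyl member, 12.8 kcal/mol, and the 2-fluorophenyl member, 12.9 kcal/mol, about the same. That list comes with a range of 1.4 kcal/mol between the lowest and the highest value of the barrier in electronic energy above the separated molecules at ωB97M-V/def2-TZVP//B3LYP-D3(BJ)/def2-SVP in the gas phase in the series. Beside it stands a range of 1.4 kcal/mol between the lowest and the highest value of the barrier in electronic energy above the separated molecules at B3LYP-D3(BJ)/def2-SVP in the gas phase in the series.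

Which other quantity moves from member to member? Try the reaction energy. In rising order of the reaction energy in electronic energy between the separate, relaxed molecules of the two sides at ωB97M-V/def2-TZVP//B3LYP-D3(BJ)/def2-SVP in the gas phase: the 2-chlorophenyl member, -58.4 kcal/mol, and the 2-fluorophenyl member, -58.2 kcal/mol, and the 3-fluorophenyl member, -58.1 kcal/mol, and the 4-chlorophenyl member, -58.1 kcal/mol, and the 3-chlorophenyl member, -58.0 kcal/mol, and the 4-bromophenyl member, -58.0 kcal/mol, and the 3-pyridyl member, -57.9 kcal/mol, and the 4-pyridyl member, -57.5 kcal/mol, about the same; the dimethylcarbamoyl member, -55.6 kcal/mol; the pentafluorophenyl member, -54.0 kcal/mol.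

Now go to the transition state. Charges are IAO charges and bond orders are Wiberg bond orders in the IAO basis, at B3LYP-D3(BJ)/def2-SVP. The transition state is early in all ten members. And the charge on C3? In rising order of the charge on C3 at the transition state: the dimethylcarbamoyl member, -0.17 e; the pentafluorophenyl member, -0.13 e, and the 2-chlorophenyl member, -0.12 e, and the 2-fluorophenyl member, -0.12 e, and the 3-chlorophenyl member, -0.12 e, and the 3-fluorophenyl member, -0.12 e, and the 3-pyridyl member, -0.12 e, and the 4-bromophenyl member, -0.12 e, and the 4-chlorophenyl member, -0.12 e, and the 4-pyridyl member, -0.12 e, about the same. Three members side by side give a charge of -0.12 e on C1 at the transition state of the dimethylcarbamoyl member, a charge of -0.13 e on C1 at the transition state of the pentafluorophenyl member and a charge of -0.15 e on C1 at the transition state of the 2-chlorophenyl member.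

How far have the new bonds come? C1-C4 has covered 29% of the way to its product bond order at the transition state of the dimethylcarbamoyl member, and O8-C3 has covered 21% of the way to its product bond order. On the 2-chlorophenyl side, C1-C4 has covered 26% of the way to its product bond order at the transition state of the 2-chlorophenyl member, and O8-C3 has covered 19% of the way to its product bond order.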